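Notes to self on this step, starting at the reactant end, where every bond stands as drawn on the left-hand side. The whole step as drawn: `COC(=O)[C:5]#[N+:9][N-:6]C.CC/[CH:1]=[CH:2]/C>>CC[C@H:1]1[N:6](C)[N:9]=[C:5](C(=O)OC)[C@@H:2]1C`.

As drawn, from left to right, this step is a 1,3-dipolar cycloaddition of a nitrile imine to an alkene.

Take the left-hand molecule atom by atom. C5 carries the ester group and is drawn with a triple bond to N9. N9 holds the formal plus charge and is joined to N6, which holds the formal minus charge and carries a methyl group. The chain of three atoms therefore has C5 at one end and N6 at the other. In the right-hand molecule, C1 carries an ethyl group, C2 carries a methyl group, and a double bond joins C1 to C2.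

Now the right-hand side of the drawing. C5 is bonded to C2 and N6 is bonded to C1. The product as drawn holds a five-membered ring of C1, C2, C5, N9 and N6. Two bonds form: C5-C2 and N6-C1. C2-C1 drops to a single bond. C5-N9 is drawn triple in the reactant and double in the product. N6-N9 is drawn single on both sides. The ester group stays on C5, the methyl group stays on N6, and C1 and C2 keep their groups too.

What stands open is how the energy runs along the path and where the transition state lies.

Conventions for these notes: unless the sentence names something else, read every energy as electronic energy at B3LYP-D3(BJ)/def2-SVP in the gas phase and every barrier as measured from the complex of the two partners. Also, bond orders are Wiberg bond orders in the IAO basis.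

At a point on the climb, how far apart are C5 and C2, and N6 and C1? 25% of the way along the stretch of the path in which the bonds change, the electronic energy at B3LYP-D3(BJ)/def2-SVP in the gas phase lies 8.3 kcal/mol above the complex of the two partners; C5-C2 measures 2.39 Å (bond order 0.19), N6-C1 measures 2.52 Å (0.14).

Where does the transition state lie? The transition state comes at 30% of the stretch of the path in which the bonds change.

How high does the path go? The climb comes out as an 8.5 kcal/mol barrier above the complex of the two partners, in electronic energy at B3LYP-D3(BJ)/def2-SVP in the gas phase. Beside it stands a 12.4 kcal/mol barrier above the complex of the two partners, in electronic energy at ωB97M-V/def2-TZVP//B3LYP-D3(BJ)/def2-SVP in the gas phase.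

How far along are the two forming bonds at the transition state? The two forming bonds have made 21% of their change in bond order at the transition state, on average: by that measure (under 40% early, over 60% late) it is early; where it lies on the way, in per cent of the stretch, is another measure.

Now C5-C2 and N6-C1 once more. 51% of the way along the stretch of the path in which the bonds change, the electronic energy at B3LYP-D3(BJ)/def2-SVP in the gas phase lies 2.4 kcal/mol above the complex of the two partners; C5-C2 measures 2.02 Å (bond order 0.58), N6-C1 measures 2.28 Å (0.41).

The path goes on beyond the point at 51% of that stretch: the energy there is still 64.4 kcal/mol above the minimum at the product end of the path. The calculation gives a reaction energy that comes to -62.0 kcal/mol between the minima at the two ends of the path, in electronic energy at B3LYP-D3(BJ)/def2-SVP in the gas phase.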